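`COC(=O)C[C:6](COC/[CH:1]=[CH:4]/[CH:7]=[CH2:9])=[CH2:3]`

Study notes, structures first. On the left side, C6 carries the arm with the methyl ester, one carbon away, and also a carbon of the ether tether. Its double bond runs to C3, an unsubstituted methylene end. C1 sits at the other end of that tether, which is three atoms long: carbon, oxygen, carbon. From C1 the chain runs double to C4, single to C7, double to C9, and C9 is a bare methylene end. The step as drawn: `COC(=O)C[C:6](COC/[CH:1]=[CH:4]/[CH:7]=[CH2:9])=[CH2:3]>>COC(=O)C[C@@:6]12COC[C@@H:1]1[CH:4]=[CH:7][CH2:9][CH2:3]2`.

The step drawn here, read from left to right, is an intramolecular Diels-Alder reaction.

Two bonds form, C9-C3 and C1-C6. C7-C4 rises to a double bond. C9-C7 drops to a single bond, as do C4-C1 and C3-C6. The drawn product has a six-membered carbon ring fused to a five-membered ring holding the oxygen. A note on the bonds: bond orders are Wiberg bond orders in the IAO basis and charges are IAO charges.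

The forecaster reasoned that neither partner was strongly activated and that the saturated carbon would insulate the ester from the alkene. It expected the barrier of a largely unactivated pair, lowered somewhat by a tether that would preorganize the partners. The forecaster pictured a single stage through one transition state. The forecaster reasoned that bond formation at C6, which becomes quaternary, would trail bond formation at the unsubstituted C3, so C9-C3 should change ahead of C1-C6. To the forecaster both bonds would still be short of their final lengths at the transition state, with the pi bonds only partly shifted. It concluded that the transition state would be central.

Now the path. For the energies from here on, barriers are counted from the minimum at the reactant end of the path; unless something else is named they are given in electronic energy, in the gas phase, at B3LYP-D3(BJ)/def2-SVP.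

Bonds to watch: C9-C3 and C1-C6. At 25% of the stretch of the path in which the bonds change the electronic energy at B3LYP-D3(BJ)/def2-SVP in the gas phase is 13.5 kcal/mol above the minimum at the reactant end of the path, with C9-C3 at 2.42 Å (bond order 0.17), C1-C6 at 2.51 Å (0.12).

Where does the transition state lie? The transition state lies at 43% of the stretch of the path in which the bonds change. The blind forecast that the transition state would be central does not hold: judged by how far the bond changes have come, the transition state is early.

How high is it? The calculation finds a 16.7 kcal/mol barrier in electronic energy above the minimum at the reactant end of the path at B3LYP-D3(BJ)/def2-SVP in the gas phase. Beside it stands a 21.6 kcal/mol barrier in electronic energy above the minimum at the reactant end of the path at ωB97M-V/def2-TZVP//B3LYP-D3(BJ)/def2-SVP in the gas phase. On the height, the blind forecast of 27.0 kcal/mol for the barrier in electronic energy above the minimum at the reactant end of the path at B3LYP-D3(BJ)/def2-SVP in the gas phase lies 10.3 kcal/mol over the calculated value. On the shape of the path, the blind forecast that the path would run in one stage holds: the path runs in one stage.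

Do C9-C3 and C1-C6 change together or one after the other? C9-C3 reaches half of its change at 49% of the stretch of the path in which the bonds change, and C1-C6 reaches half of its change at 57% of that stretch. The blind forecast that C9-C3 would change before C1-C6 along the path has the numbers leaning its way: they put C9-C3 ahead, though not by enough on every measure for a firm call.

Back to C9-C3 and C1-C6 once more. At 73% of the stretch of the path in which the bonds change the electronic energy at B3LYP-D3(BJ)/def2-SVP in the gas phase is 0.4 kcal/mol below the minimum at the reactant end of the path, with C9-C3 at 1.80 Å (bond order 0.86), C1-C6 at 2.06 Å (0.69). At 73% of that stretch the path is not yet at its end: the energy there lies 40.2 kcal/mol above the minimum at the product end of the path. The step carries a reaction energy of -40.6 kcal/mol in electronic energy between the minima at the two ends of the path at B3LYP-D3(BJ)/def2-SVP in the gas phase.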